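Notes on one step: `[CH:3]#[C:1]C[C@](O)(C(F)(F)F)c1[nH]c2c(n1)cc(Cl)c(Cl)c2.[N+:7](=[N-:5])=[N:6]Cc1ccc(cc1)F>>FC(F)([C@](C[c:1]1[n:5][n:7][n:6]([cH:3]1)Cc1ccc(cc1)F)(O)c1nc2c([nH]1)cc(c(c2)Cl)Cl)F`.

The forecaster thought first of the alkyne, which it judged to have no conjugated activating group. The forecaster was shown the drawings, the changing bonds, the method and the questions, and no number. The forecaster reasoned that the trifluoromethyl carbinol and the benzimidazole could pull only weakly through the sigma framework from one methylene away. It reasoned that this pull might lower the alkyne orbitals slightly. The barrier should then stay close to that of a simple alkyl azide adding to a simple alkyl alkyne. The forecaster expected much of the cost to lie in bending the azide and the alkyne, with the triazole only beginning to develop late. It based its first estimate on the small parent system. The forecaster reasoned that the large partners should gain some dispersion attraction at the transition state, which would pull that estimate down. It pictured the fluorobenzyl ring near the dichlorobenzimidazole, or the hydroxyl group against the azide.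

For the forming bonds, the forecaster reasoned that N5 could approach closely, while the benzyl group should encumber N6. It judged that the side chain on C1 would partly offset this effect. It concluded that C1-N5 would be shorter than C3-N6 in the transition structure.

This is a cycloaddition of an azide to a terminal alkyne that gives the 1,4-triazole.

Reading the drawing: C3 is the terminal alkyne carbon and C1 the internal one, joined to the methylene of the side chain. N6 carries the fluorobenzyl group and N5 is the terminal azide nitrogen. Between the two sides C3-N6 and C1-N5 form, and in the product C3, C1, N5, N7 and N6 make up the triazole ring.

A neural network potential named OrbMol v2 gave the energies and structures. The potential imitates ωB97M-V with def2-TZVPD. Energies and geometries both include a correction from a small network trained on related steps at the potential's target DFT level. The zero is the separated molecules, with gas-phase electronic energy.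

How high is the climb? The calculation yields an activation barrier of 18.2 kcal/mol. The blind guess of 17.0 kcal/mol for the barrier lay 1.2 kcal/mol too low. The overall balance of the step is a -80.2 kcal/mol reaction energy between the separate, relaxed molecules of the two sides. A single initial conformer lies behind the barrier.

Now the bonds themselves. Bond orders (Wiberg) and charges are those of GFN2-xTB. The saddle point has C3-N6 with a bond order of 0.24 at the transition state and C1-N5 with a bond order of 0.24. The alkyne and azide units carry C3-C1 with a bond order of 2.60, N6-N7 with a bond order of 1.50 and N7-N5 with a bond order of 2.06.

For scale, the new ring comes with C3-N6 of length 1.35 Å at the path's product end and a C1-N5 distance of 1.36 Å at the product end. The optimised saddle point shows C3-N6 measuring 2.14 Å. The guess of 2.20 Å for C3-N6 turned out 0.06 Å too long. Its partner bond shows C1-N5 measuring 2.19 Å in the transition state. The guess of 2.10 Å for C1-N5 turned out 0.09 Å too short. A hydrogen bond that is not drawn joins a hydroxyl hydrogen to N5 at all three points.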